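At the reactant end of the path two separate molecules lie side by side. One is `Cl[C:5]#[N+:8][O-:4]`, a linear three-atom unit in which C5 carries a chlorine atom and is drawn with a triple bond to the positively charged N8, while N8 is bonded to the negatively charged O4. The other is `N#CCOC(=O)[CH:3]=[CH2:1]`, an acrylic ester in which the methylene end C1 is doubly bonded to C3, and C3 bears the ester group with its cyanomethyl residue. The product is `N#CCOC(=O)[C@H:3]1[O:4][N:8]=[C:5](Cl)[CH2:1]1`. In it a ring of five atoms is drawn, made of C1, C3, O4, N8 and C5.

Reading the two sides against each other gives the list of changes. C5-C1 forms, joining the chlorine-bearing carbon to the methylene end. O4-C3 forms, joining the oxygen terminus to the carbon that holds the ester group. C1-C3 drops to a single bond in the ring. C5-N8 is drawn triple in the reactant and double in the product. Chlorine stays on C5 and the ester group stays on C3 throughout, and C3 becomes a stereocentre. At the transition state the reacting atoms form a ring of five atoms, and the ester partner is s-cis.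

Several things remain open in the drawings. How high is the barrier? Where on the path does the transition state lie? How long are the two new bonds there, and what bond orders do they have? Does the path run through one stage or through several?

Two conventions come in ahead of the numbers. For the energies, barriers are counted from the complex of the two partners; unless something else is named they are given in electronic energy, in the gas phase, at B3LYP-D3(BJ)/def2-SVP. For the bonding, bond orders are Wiberg bond orders in the IAO basis and charges are IAO charges.

The place to look near the start of the stretch is the pair of contacts between the ends of the three-atom unit and the two alkene carbons. The computed path shows that at 2% of the stretch of the path in which the bonds change the electronic energy at B3LYP-D3(BJ)/def2-SVP in the gas phase is 5.8 kcal/mol above the complex of the two partners, with C5-C1 at 2.60 Å (bond order 0.06), O4-C3 at 2.69 Å (0.04).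

The next thing to look at is the top of the energy profile, with the same two distances and the same two bond orders. As to its location, the transition state comes at 27% of the stretch of the path in which the bonds change. In the optimised structure of that region, at 27% of the stretch of the path in which the bonds change the electronic energy at B3LYP-D3(BJ)/def2-SVP in the gas phase is 8.9 kcal/mol above the complex of the two partners, with C5-C1 at 2.24 Å (bond order 0.26), O4-C3 at 2.47 Å (0.15). On the character of this saddle point, judged by how far the bond changes have come, the transition state is early.

Each new bond also has a mark of its own further along. For the carbon-carbon contact, C5-C1 reaches half of its change at 42% of the stretch of the path in which the bonds change. For the oxygen-carbon contact, O4-C3 reaches half of its change at 59% of that stretch. On the number of stages, the path has a single stage.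

What remains is the height of the climb. The path's own top corresponds to a barrier in electronic energy above the complex of the two partners at B3LYP-D3(BJ)/def2-SVP in the gas phase that comes to 8.9 kcal/mol. A single-point evaluation on the same geometries yields a barrier in electronic energy above the complex of the two partners at ωB97M-V/def2-TZVP//B3LYP-D3(BJ)/def2-SVP in the gas phase that comes to 11.4 kcal/mol.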